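`C[C@@H:7]([O:4]O)[C@@H:6](C)[C:5](=O)O`

Four atoms, O4, C5, C6 and C7, make up the ring of the reacting atoms at the saddle point of the step `C[C@@H:7]([O:4]O)[C@@H:6](C)[C:5](=O)O>>C/[CH:7]=[CH:6]/C.O=[C:5](O)[O:4]O`. The class of this step gathers steps that start from one molecule, drawn from two public data sets and recomputed at one level, in each of which, as here, a carbon-oxygen bond forms, a carbon-carbon bond breaks, a carbon-oxygen bond breaks and a carbon-carbon single bond becomes a double bond. The class takes in which changing bonds share an atom and leaves out all else in a structure; in size the members go up to 10 non-hydrogen atoms.

What is the starting molecule? `C[C@@H:7]([O:4]O)[C@@H:6](C)[C:5](=O)O` is a carboxylic acid with a chain of four carbons. Its carboxyl carbon C5 bears the carbonyl oxygen and the hydroxyl group, and it is bonded to C6. C6 carries a hydrogen and a methyl group and is bonded to C7. C7 carries a hydrogen, a methyl group and the hydroperoxy group, whose inner oxygen is O4. C6 and C7 are both stereocentres as drawn.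

Which bonds change between these atoms? C5-O4 forms between two atoms that the reactant links only through C6 and C7. C6-C5 breaks and C7-O4 breaks in the same step. C7-C6 rises to a double bond.

What comes out? The single molecule gives two. `C/[CH:7]=[CH:6]/C` is an alkene drawn as the trans form, in which C6 and C7 each bear one hydrogen and one methyl group on the new double bond. `O=[C:5](O)[O:4]O` has C5 bearing the hydroperoxy group through O4, beside its carbonyl oxygen and its hydroxyl group.

One level throughout, B3LYP-D3(BJ)/def2-SVP, geometries and harmonic frequencies included; 298.15 K, an ideal gas at 1 atm; in this class one molecule passes through the saddle point; each barrier is taken from the minimum at the reactant end of the path. Zero-point energy, thermal enthalpy and entropy all change on the way up; the first two changes, and minus the temperature times the third, make the electronic barrier a free energy of activation. For this step the calculation gives 62.0 kcal/mol in electronic energy and 59.0 kcal/mol in free energy: its correction is -3.0 kcal/mol. Four in five of 325 counted steps of the class show a correction from -4.6 kcal/mol to -1.5 kcal/mol, median -2.8 kcal/mol; this step's correction lies inside that range. To estimate a further step of this class, take 2.8 kcal/mol off its electronic barrier and expect to be within 1.8 kcal/mol, as for at least four in five counted steps. The rule's answer for this step is 59.2 kcal/mol, the calculated barrier 59.0 kcal/mol; they part by 0.2 kcal/mol: inside the margin.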